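`COC(=O)[N-:7][N+:5](C)=[CH2:4].N#CC[C:3]#[CH:8]>>COC(=O)[N:7]1[N:5](C)[CH2:4][C:3](CC#N)=[CH:8]1`

`COC(=O)[N-:7][N+:5](C)=[CH2:4].Fc1ccccc1[C:3]#[CH:8]>>COC(=O)[N:7]1[N:5](C)[CH2:4][C:3](c2ccccc2F)=[CH:8]1`

The pair shown is made of two reactions of a single class: each time, from left to right as drawn, a 1,3-dipolar cycloaddition of an azomethine imine to an alkyne.

Both reactions start from the same azomethine imine, and that is what I look at to begin with: a negative charge on N7, which carries the methyl ester, and a positive charge on N5, which carries a methyl group and is double-bonded to the methylene carbon C4. Beside it, on the left-hand side of each reaction, stands a terminal alkyne, with the hydrogen on C8 and the varied group on C3. The right-hand side of each reaction is one neutral molecule with a five-membered ring. That ring runs from N7 to N5, on to C4, C3 and C8, and back to N7. Two bonds form in both reactions: C4-C3 and N7-C8. C4-N5 drops to a single bond, and C3-C8, a triple bond on the left, is a double bond on the right. The charges on N5 and N7 are gone.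

The changed group is the one on C3. In the cyanomethyl member, a methylene carbon joins C3 and carries the cyano group. In the 2-fluorophenyl member, a benzene ring joins C3, with fluorine on the ring carbon next to the point of attachment. On both sides of each reaction, the group sits directly on C3, an atom whose bonds change. On the left, C3 is an alkyne carbon; on the right, it is a ring atom. The cyano group and the fluorine stand further off.

Neither the kind of energy nor the medium changes: each number is an electronic reaction energy in the gas phase; both reaction energies are defined alike: the difference between the separate, relaxed molecules of the two sides, with the left-hand side subtracted; which member has the lower, that is the more negative, reaction energy is said only for differences above 1.0 kcal/mol; the same structures, those optimised at B3LYP-D3(BJ)/def2-SVP, are used at both levels.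

The cyanomethyl member's reaction energy at M06-2X/def2-TZVP amounts to -66.4 kcal/mol, the 2-fluorophenyl member's to -62.1 kcal/mol; the difference comes to 4.3 kcal/mol, and the lower value belongs to the cyanomethyl member.

Taken at ωB97M-V/def2-TZVP, the reaction energy is -69.9 kcal/mol in the cyanomethyl member's case and -64.8 kcal/mol in the 2-fluorophenyl member's; the cyanomethyl member's reaction energy is the lower of the two, by 5.1 kcal/mol.

Run the 2-fluorophenyl member's reaction forwards and the cyanomethyl member's backwards, on paper: the energy of that exchange is the 2-fluorophenyl member's reaction energy less the cyanomethyl member's.

Between M06-2X/def2-TZVP and ωB97M-V/def2-TZVP the shifts in reaction energy are -3.5 kcal/mol for the cyanomethyl member, -2.7 kcal/mol for the 2-fluorophenyl member: the difference goes from +4.3 kcal/mol to +5.1 kcal/mol, a change of 0.8 kcal/mol.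

Within the class (263 counted pairs from 257 reactions), the median shift of a reaction energy is 3.2 kcal/mol in size, the median change of a difference 0.3 kcal/mol; eight in ten differences change by 0.6 kcal/mol or less; 212 pairs can be ranked at M06-2X/def2-TZVP, and at ωB97M-V/def2-TZVP the ranking is unchanged in 202, reversed in none and lost, as too close, in 10; this pair is one of the pairs counted for the class.

If a pair is a new one of this class, the difference at M06-2X/def2-TZVP is kept as the estimate at ωB97M-V/def2-TZVP, with 0.6 kcal/mol either way covering eight cases out of ten; of the 212 ranked pairs the ranking survives in 202; a difference changes by 0.3 kcal/mol in the median, a reaction energy on its own shifts by 3.2 kcal/mol: at least twice as much; what is measured is the change of level, not the error of either level.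

For this pair the rule is off by 0.8 kcal/mol, a miss outside the 0.6 kcal/mol that covers eight pairs in ten; the ranking is the same both times: the cyanomethyl member lies lower at M06-2X/def2-TZVP and at ωB97M-V/def2-TZVP.

How often such an estimate holds was counted on some computed cases of the class; for further cases it may hold less often.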